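Which bonds does the step drawn here make, and what stands at its reacting atoms? In the ring molecule `c1ccc(-[c:9]2[n:2][n:3][cH:5][n:4][n:1]2)nc1`, C9 carries a pyridine ring, joined through the carbon next to that ring's nitrogen, and C5 carries a hydrogen. In `CO[C:6]#[CH:7]`, C6 carries a methoxy group through its oxygen, and C7 carries a hydrogen. The product side holds the single molecule `CO[C:6]1=[CH:7][C@H:5]2[N:3]=[N:2][C@:9]1(c1ccccn1)[N:1]=[N:4]2`. The step drawn here, read from left to right, is a Diels-Alder reaction of an azine with an alkyne.

The ring of the left-hand molecule has six members, four nitrogen atoms and two carbon atoms, in the sequence C9, N2, N3, C5, N4, N1. C9 and C5 stand opposite each other, and each lies between two nitrogen atoms. The other molecule is an alkyne whose triple bond is C6-C7. Two bonds form: C9-C6 and C5-C7. The carbon with the methoxy group is joined to the carbon with the pyridine ring, and the alkyne's hydrogen-bearing carbon to the ring's hydrogen-bearing carbon. No bond breaks. C9-N1, C9-N2, N4-C5 and N3-C5 each drop to a single bond, N1-N4 and N2-N3 each rise to a double bond, and C6-C7 is a double bond in the product. The product is bicyclic: C9 and C5 are its bridgeheads, and three bridges of two atoms each link them, namely N1-N4, N2-N3 and C6-C7.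

The energies are electronic, in the gas phase; each reaction energy is taken between the separate, relaxed molecules of the two sides; the two levels differ in how the energy is computed, not in the structures: the geometries are those of B3LYP-D3(BJ)/def2-SVP. The reaction energy of this step is -46.5 kcal/mol at B3LYP-D3(BJ)/def2-SVP, -41.9 kcal/mol at B3LYP-D3(BJ)/def2-TZVP: a shift of +4.6 kcal/mol. In this class, with 182 steps counted, the median shift is +5.2 kcal/mol and eight of ten fall between +4.1 kcal/mol and +6.1 kcal/mol; this step is not among those counted; it lies inside that span. For a further step of this class, add 5.2 kcal/mol to the value at B3LYP-D3(BJ)/def2-SVP, and the result estimates that step's reaction energy at B3LYP-D3(BJ)/def2-TZVP, with a margin of 1.1 kcal/mol, as far as that span reaches from the median; it is the shift's spread that the margin measures: how near either level comes to the true value is another matter. On this step: -46.5 kcal/mol plus 5.2 kcal/mol gives -41.3 kcal/mol, where B3LYP-D3(BJ)/def2-TZVP gives -41.9 kcal/mol; the two values lie 0.6 kcal/mol apart, inside the margin; if the 5.2 kcal/mol is left out, the gap comes to 4.6 kcal/mol.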